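`[O:1]=[CH2:2].C/N=[C:8](\[CH3:7])[CH2:6]C`

C2-C6 and O1-H7 have to form. C6-C8 and H7-C7 have to break, in this reaction: `[O:1]=[CH2:2].C/N=[C:8](\[CH3:7])[CH2:6]C>>CN=[C:8]=[CH2:7].C[CH2:6][CH2:2][OH:1]`. Sorted by what happens to the bonds, this step stands with steps that start from two molecules, from a public data set, recomputed alike, in which likewise a carbon-carbon bond forms, a hydrogen-oxygen bond forms, a carbon-carbon bond breaks, a carbon-hydrogen bond breaks, a carbon-carbon single bond becomes a double bond and a carbon-oxygen double bond becomes a single bond. The class takes in which changing bonds share an atom and leaves out all else in a structure; in size the members go up to 10 non-hydrogen atoms. One molecule is formaldehyde: O1 is double-bonded to C2, and C2 carries two hydrogens. The other is the imine of butanone with a methyl group on nitrogen. Its C8 is double-bonded to that nitrogen and carries two carbon arms. One arm is C7, a methyl carbon with three hydrogens, H7 among them. The other arm is C6, the methylene carbon of an ethyl group, and C6 carries two hydrogens and a methyl group. In the step C6-C8 breaks and C2-C6 forms, which hands the ethyl group from C8 to C2. H7-C7 breaks and O1-H7 forms, which hands H7 from C7 to O1. C2-O1 drops to a single bond and C7-C8 rises to a double bond. At the saddle point the reacting atoms O1, C2, C6, C8, C7 and H7 form a ring of six atoms. New in the products are a ketenimine, where C8 bears C7 and the nitrogen, double-bonded to each, and C7 is a methylene end, and the alcohol propanol, where C2 carries the ethyl group and two hydrogens and O1 carries the former H7. The geometries come from B3LYP-D3(BJ)/def2-SVP; the barriers, electronic energies in the gas phase, count from the separated molecules. This step's barrier is 84.0 kcal/mol at B3LYP/def2-SVP and 79.6 kcal/mol at B3LYP-D3(BJ)/def2-SVP: it moves by -4.4 kcal/mol. Of its class 48 steps are computed alike: for them that move has a median of -7.3 kcal/mol, and eight of ten lie between -8.4 kcal/mol and -6.2 kcal/mol: this step lies over the upper end of that span. In eight of ten or more of these steps the class's median, added to the barrier at B3LYP/def2-SVP, gave the barrier at B3LYP-D3(BJ)/def2-SVP to within 1.1 kcal/mol: on a next step of the class computed alike allow for that much. This step's own barriers, 84.0 kcal/mol at B3LYP/def2-SVP and 79.6 kcal/mol at B3LYP-D3(BJ)/def2-SVP, differ by 4.4 kcal/mol; adding the median gives 76.7 kcal/mol and leaves 2.9 kcal/mol: outside the allowance. The 48 steps counted include this step.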